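The ring of atoms in which the bonds change is, at the saddle point, a ring of five atoms, with the amide carbonyl group turned s-cis to the reacting double bond beside it, and the ring's members are read from the reaction as drawn: `CN(C)C(=O)[CH:5]=[N+:8]=[N-:3].FC(F)(F)[C:1]#[CH:7]>>CN(C)C(=O)[C@H:5]1[N:8]=[N:3][CH:7]=[C:1]1C(F)(F)F`. As drawn, from left to right, this step is a 1,3-dipolar cycloaddition of a diazo compound to an alkyne.

The diazo compound offers a chain of three reacting atoms: C5, N8 and N3. C5 is a carbon that carries one hydrogen and is drawn with a double bond to N8. N8 bears the formal positive charge and is drawn with a double bond to N3, the end nitrogen, which bears the formal negative charge. Next to C5 stands the carbonyl carbon of a dimethylamide group, whose amide nitrogen holds two methyl groups. The alkyne supplies the other two reacting atoms, C1 and C7, joined by a triple bond. C7 is the terminal carbon and carries one hydrogen. C1 carries the trifluoromethyl group, whose carbon holds three fluorine atoms and stands directly next to the reacting atom.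

Two bonds form in this step: C5-C1 forms between the carbon of the diazo compound and the substituted carbon of the alkyne, and N3-C7 forms between the end nitrogen and the terminal carbon. No bond of the drawn structures breaks altogether. C5-N8 drops to a single bond, and C1-C7 drops to a double bond. N8-N3 is drawn as a double bond on both sides of the reaction. Both formal charges are gone from the product as drawn.

The product holds a ring of five atoms, with C5, N8, N3, C7 and C1 in that order around it. C5 now has four single bonds, to N8, C1, its hydrogen and the amide carbonyl carbon, and it is drawn as a stereocentre. C7 keeps its hydrogen, C1 keeps the trifluoromethyl group, and these two carbons carry the ring's carbon-carbon double bond. The dimethylamide group on C5 and the trifluoromethyl group on C1 stand on neighbouring ring atoms.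

Counted from the complex of the two partners, the energies are electronic, at B3LYP-D3(BJ)/def2-SVP in the gas phase; how far a bond has come is measured by the share made of its change in Wiberg bond order from end to end of the path. This step's barrier is 17.5 kcal/mol and its reaction energy -42.8 kcal/mol. At the saddle point C5-C1 measures 2.23 Å (bond order 0.31) and N3-C7 measures 2.25 Å (bond order 0.29). At the saddle point the two forming bonds have come 28% of their way on the mean; its class, 233 steps computed alike, has a median of 27%, with eight of ten from 23% to 30%: this step lies inside that span. Cut in two at their median reaction energy, -44.0 kcal/mol, these steps part so: the more downhill half has its saddle points at a median of 25%, the other half at 28%: in this class the bonds have come less far at the saddle points of the more downhill steps; this step is of the less downhill half. Its class beside two others computed alike, in the order of their median reaction energies; each gives that median and the median of how far the bonds have come at the saddle points: this step's class, 233 steps: -44.0 kcal/mol, 27%; a [3,3]-sigmatropic rearrangement of an allylic cyanate or thiocyanate to an isocyanate or isothiocyanate, 162 steps: -29.8 kcal/mol, 38%; a [1,7]-sigmatropic hydrogen shift, 67 steps: -3.7 kcal/mol, 49%. A next step of this step's class has 4 points to allow for around the class's median: eight of ten or more of its steps keep within that; less far the more downhill that next step is.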